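`c1ccc(-[c:4]2[n:9][n:3][cH:8][n:1][n:5]2)nc1.C[C:6]#[CH:2]`

A pyridine ring, joined through the carbon next to its nitrogen, sits on C4 of `c1ccc(-[c:4]2[n:9][n:3][cH:8][n:1][n:5]2)nc1`, and a hydrogen sits on C8. The six-membered ring holds these two carbons and four nitrogens: the bonded pair N9 and N3 links C4 to C8 along one side, and the bonded pair N5 and N1 links them along the other. In the alkyne `C[C:6]#[CH:2]`, a methyl group sits on C6 and a hydrogen on C2, the two ends of the carbon-carbon triple bond. The step as drawn is `c1ccc(-[c:4]2[n:9][n:3][cH:8][n:1][n:5]2)nc1.C[C:6]#[CH:2]>>C[C:6]1=[CH:2][C@H:8]2[N:3]=[N:9][C@:4]1(c1ccccn1)[N:5]=[N:1]2`. The step drawn here, read from left to right, is a Diels-Alder reaction of an azine with an alkyne. Two new bonds join the molecules: C4-C6 forms between the carbon bearing the pyridine ring and the alkyne carbon bearing the methyl group, and C8-C2 forms between the two carbons bearing hydrogen. C6-C2, a triple bond in the alkyne, becomes a double bond. In the ring of the azine, C4-N5, C4-N9, N1-C8 and N3-C8 each drop to a single bond, while N5-N1 and N9-N3 each rise to a double bond. The product is a bicyclic molecule with C4 and C8 as its bridgehead carbons, joined by three bridges of two atoms each, and the new carbon-carbon double bond carries the methyl group on C6 and a hydrogen on C2. Both barriers are electronic energies in the gas phase, counted from the separated molecules, on geometries from B3LYP-D3(BJ)/def2-SVP. -9.4 kcal/mol: by so much this step's barrier moves from B3LYP/def2-SVP, 20.8 kcal/mol, to B3LYP-D3(BJ)/def2-SVP, 11.4 kcal/mol. The median move among 182 steps of its class computed alike is -9.1 kcal/mol; eight of ten of those steps lie between -10.9 kcal/mol and -7.2 kcal/mol: this step lies inside that span. What carries over to a next step computed alike is the barrier at B3LYP/def2-SVP plus the class's median, with an allowance of 1.9 kcal/mol, as an estimate of the barrier at B3LYP-D3(BJ)/def2-SVP: among the steps counted the allowance covered eight of ten or more. With no median added, this step's two barriers, 20.8 kcal/mol and 11.4 kcal/mol, are 9.4 kcal/mol apart; the class's median added gives a sum of 11.7 kcal/mol, 0.3 kcal/mol away: within the allowance. This step is itself among the 182 steps counted.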